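The question: what happens along the path of the step `C[c:8]1c(=O)o[cH:5][cH:7][cH:9]1.CS[C:1]#[CH:6]>>CS[C:1]1=[CH:6][C@@:8]2(C)C(=O)O[C@@H:5]1[CH:7]=[CH:9]2`, where does its transition state lie, and how do its new bonds change?

At the reactant end of the path stand two separate molecules, `C[c:8]1c(=O)o[cH:5][cH:7][cH:9]1` and `CS[C:1]#[CH:6]`. As drawn, from left to right, this step is a Diels-Alder reaction of a 2-pyrone with an alkyne. The pyrone is a six-membered ring that holds one oxygen atom and a carbonyl group. C8 carries the methyl group and is bound to the carbonyl carbon; from C8 the ring runs on through C9 and C7 to C5, which is bound to the ring oxygen. The alkyne carries a methylthio group on C1, and C6 is its terminal carbon, with one hydrogen.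

Two bonds form: C8-C6 and C5-C1. C6 and C1 thereby bridge C8 and C5, and the product is `CS[C:1]1=[CH:6][C@:8]2(C)[CH:9]=[CH:7][C@H:5]1OC2=O`. C8-C9 and C7-C5 drop to single bonds, C9-C7 rises to a double bond, and C6-C1, a triple bond in the alkyne, is a double bond in the product. In the product C8 has four carbon neighbours: the methyl carbon, the carbonyl carbon, C9 and C6. C5 keeps the ring oxygen and its hydrogen and is bound to C7 and C1.

In all that comes now, unless something else is named, an energy here is an electronic energy at B3LYP-D3(BJ)/def2-SVP in the gas phase, and a barrier is counted from the complex of the two partners. Throughout, the charges are IAO charges and the bond orders are of Wiberg's kind, in the IAO basis.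

The atom pairs to watch are C8 with C6 and C5 with C1. In the calculation, at 2% of the stretch of the path in which the bonds change the electronic energy at B3LYP-D3(BJ)/def2-SVP in the gas phase is 13.1 kcal/mol above the complex of the two partners, with C8-C6 at 2.59 Å (bond order 0.06), C5-C1 at 2.68 Å (0.05).

Where does the transition state lie? The transition state lies at 42% of the stretch of the path in which the bonds change. The climb to it comes out as a 23.0 kcal/mol barrier in electronic energy above the complex of the two partners at B3LYP-D3(BJ)/def2-SVP in the gas phase. Beside it, the calculation has a 25.6 kcal/mol barrier in electronic energy above the complex of the two partners at ωB97M-V/def2-TZVP//B3LYP-D3(BJ)/def2-SVP in the gas phase. How far have the bonds come there? Judged by how far the bond changes have come at the transition state, 33% on average (under 40% early, over 60% late), the transition state is early; the per cent of the stretch says where it lies on the way, which is another measure. And how do the two new bonds compare at that point? At the transition state, C8-C6 and C5-C1 are about equally far along.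

Do C8-C6 and C5-C1 change together or one after the other? Along the path C8-C6 and C5-C1 change together, and along the path the bonds change in one stage. Taken bond by bond, C8-C6 reaches half of its change at 53% of the stretch of the path in which the bonds change, and C5-C1 reaches half of its change at 53% of that stretch.

Look again at C8-C6 and C5-C1: at 51% of the stretch of the path in which the bonds change the electronic energy at B3LYP-D3(BJ)/def2-SVP in the gas phase is 21.6 kcal/mol above the complex of the two partners, with C8-C6 at 2.13 Å (bond order 0.45), C5-C1 at 2.14 Å (0.45). At 51% of that stretch the path is not yet at its end: the energy there lies 53.0 kcal/mol above the minimum at the product end of the path. The step as a whole has a -31.4 kcal/mol reaction energy in electronic energy between the minima at the two ends of the path at B3LYP-D3(BJ)/def2-SVP in the gas phase.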